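In the step `COC[C@@]1(C)C[C@@H:2]2[C:7](=O)[O:3][C@H:8]1[CH:9]=[CH:6]2>>O=[C:7]=[O:3].COC[C@@]1(C)C[CH:2]=[CH:6][CH:9]=[CH:8]1`, C2 and C8 each carry one hydrogen. C2 also bears the carbonyl carbon C7 and has a ring methylene group beside it; C8 also bears the ring oxygen O3 and has beside it a ring carbon with a methyl group and a methoxymethyl group. The step drawn here, read from left to right, is a retro-Diels-Alder loss of carbon dioxide from the bicyclic adduct of a 2-pyrone and an alkene.

What is the molecule on the left? C2 and C8 are its bridgeheads, and three bridges of two atoms each join them: C7 with O3, an ester link whose carbonyl oxygen sits on C7; C6 with C9, joined by a double bond; and the methylene group with the substituted carbon.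

What stands on the right? One product is carbon dioxide, built from C7, O3 and the carbonyl oxygen. The other is a six-membered carbon ring with two double bonds. Its atoms run from C2 through C6, C9 and C8 to the substituted carbon and the methylene group.

Which bonds are gone, and which are new? C2-C7 breaks, and C8-O3 breaks. No new link joins atoms that were apart in the molecule on the left. O3-C7 rises to a double bond, C2-C6 rises to a double bond, and C9-C8 rises to a double bond. C6-C9 drops to a single bond.

The geometries come from B3LYP-D3(BJ)/def2-SVP and stay the same at both levels; each reaction energy is taken between the separate, relaxed molecules of the two sides; electronic energies in the gas phase are used throughout. At M06-2X/def2-TZVP this step's reaction energy is -2.8 kcal/mol; at ωB97M-V/def2-TZVP it is -1.4 kcal/mol; the shift is +1.4 kcal/mol. Within the class, over 384 counted steps, the median shift is +1.8 kcal/mol, with eight of ten between +1.4 kcal/mol and +2.4 kcal/mol; this step, one of those counted, lies at the lower end of that span. For a further step of this class, the estimate of the reaction energy at ωB97M-V/def2-TZVP is the value at M06-2X/def2-TZVP plus 1.8 kcal/mol; 0.6 kcal/mol is the margin, as far as that span reaches from the median; what the margin covers is the shift's spread among the counted steps, not the error of either level. For this step the rule yields -2.8 kcal/mol plus 1.8 kcal/mol, that is -1.0 kcal/mol; at ωB97M-V/def2-TZVP the calculation gives -1.4 kcal/mol, 0.4 kcal/mol away, inside the margin.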